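Which bonds have to be made and broken in the step `CC/[CH:7]=[N+:4](/C)[CH2-:9].c1cc([C:3]#[CH:1])ccn1>>CC[C@H:7]1[N:4](C)[CH2:9][CH:1]=[C:3]1c1ccncc1`, and what sits at the reacting atoms?

The step drawn here, read from left to right, is a 1,3-dipolar cycloaddition of an azomethine ylide to an alkyne.

C7-C3 and C9-C1 are the two bonds to make. The new bond C7-C3 joins the carbon bearing the ethyl group to the carbon bearing the pyridine ring, and the new bond C9-C1 joins the methylene end to the terminal alkyne carbon. No bond is lost outright: C7-N4 drops to a single bond, and C3-C1 drops from a triple to a double bond. The first molecule, `[CH2-:9]/[N+:4](C)=[CH:7]\CC`, is the ylide: N4 carries the positive charge and a methyl group, C9 carries the negative charge, and C7 has one hydrogen besides its ethyl group. The second molecule, `[CH:1]#[C:3]c1ccncc1`, is the alkyne: C1 has one hydrogen, and C3 is attached to the pyridine ring at the ring carbon opposite the ring nitrogen. The product, `CC[C@@H:7]1[C:3](c2ccncc2)=[CH:1][CH2:9][N:4]1C`, is a single neutral molecule with a five-membered ring made up of N4, C7, C3, C1 and C9. Both formal charges of the ylide are gone. The ring's one double bond is C3-C1, and C7 is now a stereocentre, drawn as a single configuration.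

Geometries, harmonic frequencies and energies are all computed at B3LYP-D3(BJ)/def2-SVP in the gas phase; throughout this class two molecules become one; both reaction energies are differences between the separate, relaxed molecules of the two sides, product side less reactant side. In electronic energy the reaction energy is -86.4 kcal/mol, with zero-point energy -80.8 kcal/mol: this step's correction comes to +5.6 kcal/mol. Every vibration keeps some energy even at absolute zero, its zero-point energy; where two molecules join, part of their translation and rotation turns into new vibrations, which add to the product side's zero-point energy. Over 22,029 computed steps of every class in which two molecules become one (up to 28 non-hydrogen atoms), the corrections have their median at +4.5 kcal/mol; +3.4 kcal/mol to +5.6 kcal/mol holds four in five; a step of an unknown class can go by this: add 4.5 kcal/mol to its electronic reaction energy, give or take 1.1 kcal/mol. That count is mostly of cycloadditions, though, and a whole class of any kind can lie outside its margin. Set apart as this class, 482 counted steps show a median correction of +4.8 kcal/mol, with +4.2 kcal/mol to +5.8 kcal/mol for four in five; this step lies inside that range. With the class known, add 4.8 kcal/mol to a further step's electronic reaction energy to get the one with zero-point energy, with a margin of 1.0 kcal/mol, as far as that range reaches from the median; such a margin covers the correction alone and says nothing of how accurate either reaction energy is. This step by the coarser rule: -81.9 kcal/mol, against -80.8 kcal/mol from the calculation, a gap of 1.1 kcal/mol, inside that rule's margin of 1.1 kcal/mol. By the class's median, -86.4 kcal/mol plus 4.8 kcal/mol, the estimate for this step is -81.6 kcal/mol: a gap of 0.8 kcal/mol to the computed -80.8 kcal/mol, inside the class's margin of 1.0 kcal/mol; here the class's rule comes nearer.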